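In `c1ccc(/[CH:2]=[CH:5]/[CH2:3][SiH3:8])nc1>>c1ccc([C@H:2]([SiH3:8])[CH:5]=[CH2:3])nc1`, the bond Si8-C3 has to break and the bond Si8-C2 has to form. As drawn, from left to right, this step is a 1,3-silyl shift of an allylsilane. What are you looking at in the reactant? A pyridine ring, six-membered with one nitrogen, carries a chain of three carbons on the ring carbon next to that nitrogen. Walk along the chain from the ring: C2 is attached to the ring, C5 is its neighbour, and C3 is the end of the chain. C2 and C5 are joined by a double bond, drawn trans, and each of these two carbons carries one hydrogen. C3 is a methylene carbon, and it holds the silyl group: Si8 with its three hydrogens. Where does the silicon start, then? On the end of the chain, with C5 lying between it and C2.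

What happens to the carbons while the silyl group changes its partner? In the drawing, the double bond shifts along the chain: C3-C5 rises to a double bond, and C5-C2 drops to a single bond. C5 keeps its one hydrogen, and C3 keeps its two.

What is new in the product? C2 now bears four different groups: the ring, a hydrogen, the silyl group and a vinyl group made of C5 and C3. The drawing gives this carbon one definite configuration. C3 is now a terminal methylene, and you can see no drawn change in the ring.

Gas phase, electronic energies, barriers from the reactant at its lowest located minimum; the geometries come from B3LYP-D3(BJ)/def2-SVP. Between B3LYP-D3(BJ)/def2-SVP and ωB97M-V/def2-TZVP this step's barrier moves by -0.7 kcal/mol: from 45.2 kcal/mol to 44.5 kcal/mol. That move has a median of -1.5 kcal/mol in its class (138 steps computed alike) and runs from -2.7 kcal/mol to 0.0 kcal/mol in eight of ten: this step lies inside that span. Add the class's median to a barrier at B3LYP-D3(BJ)/def2-SVP: in eight of ten or more of these steps the sum lay within 1.5 kcal/mol of the barrier at ωB97M-V/def2-TZVP; on a next step of the class allow for as much. This step's own sum, 43.7 kcal/mol, misses its barrier at ωB97M-V/def2-TZVP by 0.8 kcal/mol: within the allowance; with nothing added the two barriers lie 0.7 kcal/mol apart; this step is one of the 138 steps counted.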